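The reaction as drawn is `C=[CH:7][O:8][C:4](=C)[NH:6]N>>C=[C:4]=[O:8].C=[CH:7][NH:6]N`, and in its reactant C4 carries a terminal methylene through a double bond, with O8 and N6 as its two further neighbours. A class here gathers steps in which the same bonds change; in this step a carbon-nitrogen bond forms, a carbon-nitrogen bond breaks, a carbon-oxygen bond breaks and a carbon-oxygen single bond becomes a double bond; its fellow members are steps that start from one molecule, from two public data sets, recomputed here. Membership goes by the changing bonds and by which of them share an atom, not by what else the molecule bears; the largest member has 10 non-hydrogen atoms. The reactant is one neutral open-chain molecule, and no atom in the drawing bears a formal charge. O8 is an ether oxygen whose second neighbour is C7, a vinyl carbon that bears one hydrogen and a methylene end through a carbon-carbon double bond. N6 bears one hydrogen and an amino group, a hydrazine unit attached to C4. Four bonds among these atoms change. N6-C7 forms, a new bond between the hydrazine nitrogen and the vinyl carbon. C7-O8 breaks, and N6-C4 breaks. C4-O8 rises to a double bond. At the saddle point the reacting atoms C4, O8, C7 and N6 form a ring of four atoms. The products are two molecules. One is ketene, `C=[C:4]=[O:8]`, in which C4 now bears O8 through the new double bond. The other is vinylhydrazine, `C=[CH:7][NH:6]N`, in which C7 now bears N6. Both barriers count from the minimum at the reactant end of the path, at B3LYP-D3(BJ)/def2-SVP in the gas phase, with geometries and harmonic frequencies of that level; in this class one molecule passes through the saddle point. At absolute zero the vibrations still hold energy, the zero-point energy; its change up to the saddle point corrects the electronic barrier. This step has an electronic barrier of 56.9 kcal/mol; with zero-point energy it stands at 55.4 kcal/mol: a correction of -1.5 kcal/mol. Four in five of 123 counted steps of the class show a correction from -2.9 kcal/mol to -1.2 kcal/mol, median -1.9 kcal/mol; this step's correction lies inside that range. To estimate a further step of this class, take 1.9 kcal/mol off its electronic barrier and expect to be within 1.0 kcal/mol, as for at least four in five counted steps. On this step the rule predicts 55.0 kcal/mol, the calculation finds 55.4 kcal/mol, 0.4 kcal/mol away, inside the margin.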